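In `c1ccc([C@@H:6]2[CH:1]=[CH:4][CH:3]=[CH:2]2)cc1>>c1ccc([C:6]2=[CH:1][CH:4]=[CH:3][CH2:2]2)cc1`, one bond has to be made, H6-C2, and one has to be broken, H6-C6. The step drawn here, read from left to right, is a [1,5]-sigmatropic hydrogen shift.

The reactant, `[CH:4]1=[CH:1][CH:6](c2ccccc2)[CH:2]=[CH:3]1`, is a ring of five carbon atoms, running C6, C1, C4, C3, C2 and back to C6, with a phenyl group on C6. C6 is the one saturated ring atom: it bears H6 and the phenyl group, and its two ring neighbours are C1 and C2. Each of the other four ring atoms bears one hydrogen. C1-C4 and C3-C2 are the two double bonds of the reactant, and the single bond C4-C3 links them.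

H6 is the hydrogen that changes its carbon: it is attached to C6 on the left of the arrow and to C2 on the right. C2 is a direct ring neighbour of C6, and C1, the other neighbour, keeps its one hydrogen. H6-C6 breaks and H6-C2 forms in the same step. Four ring bonds change their order as drawn. C6-C1 rises to a double bond. C4-C3 rises to a double bond. C1-C4 drops to a single bond. C3-C2 drops to a single bond. No ring bond forms or breaks, so the five-membered ring persists, and the phenyl group stays on C6. What is new in the product, `[CH:4]1=[CH:3][CH2:2][C:6](c2ccccc2)=[CH:1]1`, is a methylene carbon at C2, which bears two hydrogens, the former H6 among them, and a double bond at C6, which bears the phenyl group and now carries no hydrogen.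

Counted from the reactant at its lowest located minimum: electronic energies, gas phase, geometries from B3LYP-D3(BJ)/def2-SVP throughout. +1.2 kcal/mol: by so much this step's barrier moves from B3LYP-D3(BJ)/def2-SVP, 23.0 kcal/mol, to B3LYP-D3(BJ)/def2-TZVP, 24.2 kcal/mol. The class's own record, 502 steps computed alike: a median move of +1.4 kcal/mol, eight of ten from +0.7 kcal/mol to +1.9 kcal/mol: this step lies inside that span. What to allow for on a next step of this class computed alike: 0.7 kcal/mol around the barrier at B3LYP-D3(BJ)/def2-SVP with the class's median added, as in eight of ten or more of these steps. Held against this step: the sum, 24.4 kcal/mol, lies 0.2 kcal/mol from the barrier at B3LYP-D3(BJ)/def2-TZVP, 24.2 kcal/mol: inside the allowance.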